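In `C[S@@:4](=O)[O:3][CH2:8][C:9](c1ccccn1)=[CH2:6]>>C[S@:4](=O)([CH2:6][C:9](c1ccccn1)=[CH2:8])=[O:3]`, the sulfur S4 carries a methyl group and an oxo oxygen besides O3, and C9 carries a pyridine ring, bonded through the ring carbon next to the ring nitrogen. The step drawn here, read from left to right, is a [2,3] rearrangement of an allyl sulfinate to an allyl sulfone. The reactant `[CH2:6]=[C:9]([CH2:8][O:3][S@@:4](C)=O)c1ccccn1` is a sulfinate ester in which O3 links S4 to the methylene carbon C8; C8 is bonded to C9, and C9 carries a double bond to the terminal methylene carbon C6. The product `[CH2:8]=[C:9]([CH2:6][S:4](C)(=O)=[O:3])c1ccccn1` is a methyl sulfone with two oxo oxygens on S4. Between these structures, C6-S4 forms and C8-O3 breaks. O3-S4 rises to a double bond. C9-C8 rises to a double bond and C6-C9 drops to a single bond, so that C8 becomes the terminal methylene carbon of the product's alkene and C6 a methylene carbon attached to sulfur. At the saddle point, the reacting atoms S4, O3, C8, C9 and C6 form a ring of five atoms. Barriers are heights above the reactant at its lowest located minimum; barriers are told in electronic energy, at B3LYP-D3(BJ)/def2-SVP; a solvent model enters by single points alone, on the geometries optimised in the gas phase. In a conductor-like polarizable continuum model of acetonitrile this step's barrier is 32.4 kcal/mol; in the SMD (solvation model based on density) continuum model of acetonitrile it is 33.0 kcal/mol, and the shift is +0.6 kcal/mol. Across the 96 steps counted in this class, eight of ten shifts lie from +0.3 kcal/mol to +0.9 kcal/mol, around a median of +0.5 kcal/mol; this step belongs to those counted and lies within that span. For a further step that belongs to this class, the barrier in the SMD model of acetonitrile is estimated as the one in the conductor-like model of acetonitrile plus 0.5 kcal/mol, plus or minus 0.4 kcal/mol, the span's greatest distance from the median; the margin tells how well the one model's barrier can stand in for the other's, nothing on either model's accuracy; more than half of the median shift is margin here (0.4 kcal/mol of 0.5 kcal/mol): the direction carries to a further step, the size much less so. Worked through for this step, 32.4 kcal/mol plus 0.5 kcal/mol equals 32.9 kcal/mol; the calculation in the SMD model of acetonitrile gives 33.0 kcal/mol, and that leaves 0.1 kcal/mol, inside the margin; with nothing added the gap would be 0.6 kcal/mol.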